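What does it take to move two hydrogens from this amine borane onto formaldehyde, and how far does the barrier depend on the calculation?

The bonds to be made and broken can all be read from the labels in `C[Si](C)(C)C[NH2+:8][BH3-:9].[CH2:4]=[O:7]>>C[Si](C)(C)C[NH:8][BH2:9].[CH3:4][OH:7]`. The step drawn here, read from left to right, is a transfer of two hydrogens from an amine borane to a carbonyl group. Two bonds form, H8-O7 and H9-C4, and two break, H8-N8 and B9-H9.

Start with the left-hand molecule, `C[Si](C)(C)C[NH2+:8][BH3-:9]`. N8 and B9 are joined by a single bond, and the drawing puts a formal positive charge on N8 and a formal negative charge on B9. N8 carries two hydrogens, one of them named H8, and a methylene group that leads to a silicon atom with three methyl groups. B9 carries three hydrogens, one of them named H9. The methylene carbon and the silicon atom appear in no bond that changes.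

The other partner, `[CH2:4]=[O:7]`, is formaldehyde: C4 carries two hydrogens and a double bond to O7, and neither atom bears a formal charge. O7 has no further neighbour.

The two hydrogens that travel start on neighbouring atoms and end on neighbouring atoms. H9 goes from boron to carbon, and H8 goes from nitrogen to oxygen. C4-O7 drops to a single bond.

On the other side, `C[Si](C)(C)C[NH:8][BH2:9]` has N8 with one hydrogen and B9 with two, both atoms neutral as drawn, and `[CH3:4][OH:7]` is methanol, whose C4 now bears three hydrogens and whose O7 bears the former H8.

Counted from the complex of the two partners: electronic energies, gas phase, geometries from B3LYP-D3(BJ)/def2-SVP throughout. Counted from the separated molecules this step's barrier at B3LYP-D3(BJ)/def2-SVP is negative, -4.1 kcal/mol: the two first bind to a complex 11.3 kcal/mol below them, and the saddle point still lies below where they started; so the barriers here count from that complex. Keep basis-set superposition in mind: with a double-zeta basis, partners that sit close use each other's basis functions, so the complex and the saddle point both come out a few kcal/mol too low relative to the separated molecules. At B3LYP-D3(BJ)/def2-SVP this step's barrier is 7.2 kcal/mol, at B3LYP-D3(BJ)/def2-TZVP 8.3 kcal/mol: a move by +1.1 kcal/mol. The class's own record, 155 steps computed alike: a median move of +1.4 kcal/mol, eight of ten from +0.7 kcal/mol to +1.9 kcal/mol: this step lies inside that span. A next step of this class computed alike: its barrier at B3LYP-D3(BJ)/def2-SVP plus the class's median, give or take 0.7 kcal/mol, is what to expect at B3LYP-D3(BJ)/def2-TZVP: it held in eight of ten or more of these steps. On this step itself 7.2 kcal/mol with the median added gives 8.6 kcal/mol, 0.3 kcal/mol from the 8.3 kcal/mol at B3LYP-D3(BJ)/def2-TZVP: within that allowance; without the median added the miss is 1.1 kcal/mol; this step is itself among the 155 steps counted.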